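Bonds to make and break in `c1cc([C:9]#[N+:10][N-:7][C:8]2=[C:6]([CH3:4])CCC2)ccn1>>c1cc(/[CH:9]=[N:10]/[N:7]=[C:8]2/CCC[C:6]2=[CH2:4])ccn1`: H4-C9 forms and H4-C4 breaks. H4 starts on the methyl carbon C4, which is bonded to C6. C6 is double-bonded to C8, and C8 carries N7, which has the formal negative charge. N7 is joined to N10, which has the formal positive charge, and N10 is triple-bonded to C9, which carries the pyridine ring. Counting along the chain C4, C6, C8, N7, N10, C9 gives six atoms, with H4 moving between the two ends. C6 and C8 both belong to a five-membered ring, and that ring is still there in the product. As drawn, C4-C6 rises to a double bond, C8-N7 rises to a double bond and C6-C8 drops to a single bond. The triple bond N10-C9 ends up as a double bond, and the product has no formal charges.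

As drawn, from left to right, this step is a [1,6] shift of hydrogen from a methyl group, cis to the dipole on the far carbon of the vinyl group, to the nitrile carbon of an N-vinyl nitrile imine, giving an azine. This shift is one of two rival steps of this nitrile imine, and this calculation does not show it to beat the other, ring closure to a 4H-pyrazole.

Two things to pin down for this saddle point. How high is the barrier for H4 to cross from C4 to C9? And how far does that number differ from level to level on unchanged structures? The saddle point and the minima on both sides were optimised at B3LYP-D3(BJ)/def2-SVP; each other level below is a single point on those structures. Here the level is B3LYP-D3(BJ)/def2-SVP in the gas phase, energies are told in electronic energy and a barrier is measured from the reactant at its lowest located minimum, save where something else is named. The geometry's own level gives a barrier of 26.3 kcal/mol at B3LYP-D3(BJ)/def2-SVP in the gas phase, in electronic energy, above the reactant at its lowest located minimum. Beside it stands a reaction energy of -20.7 kcal/mol at B3LYP-D3(BJ)/def2-SVP in the gas phase, in electronic energy, between the reactant and the product, each at its lowest located minimum.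

Now the single points, one level at a time. Start with a barrier of 27.9 kcal/mol at B3LYP/6-31G(d)//B3LYP-D3(BJ)/def2-SVP in the gas phase, in electronic energy, above the reactant at its lowest located minimum. Next to that comes a reaction energy of -21.2 kcal/mol at B3LYP/6-31G(d)//B3LYP-D3(BJ)/def2-SVP in the gas phase, in electronic energy, between the reactant and the product, each at its lowest located minimum. From B3LYP-D3(BJ)/def2-SVP to B3LYP/6-31G(d)//B3LYP-D3(BJ)/def2-SVP the barrier, counted from the reactant at its lowest located minimum, rises by 1.6 kcal/mol; both barriers are in electronic energy in the gas phase.

Keeping that basis set, the next level brings a barrier of 28.4 kcal/mol at M06-2X/6-31G(d)//B3LYP-D3(BJ)/def2-SVP in the gas phase, in electronic energy, above the reactant at its lowest located minimum. Beside it stands a reaction energy of -24.2 kcal/mol at M06-2X/6-31G(d)//B3LYP-D3(BJ)/def2-SVP in the gas phase, in electronic energy, between the reactant and the product, each at its lowest located minimum. From B3LYP-D3(BJ)/def2-SVP to M06-2X/6-31G(d)//B3LYP-D3(BJ)/def2-SVP the barrier, counted from the reactant at its lowest located minimum, rises by 2.1 kcal/mol; both barriers are in electronic energy in the gas phase.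

Changing the basis set from there yields a barrier of 30.2 kcal/mol at M06-2X/def2-TZVP//B3LYP-D3(BJ)/def2-SVP in the gas phase, in electronic energy, above the reactant at its lowest located minimum. Next to that comes a reaction energy of -23.2 kcal/mol at M06-2X/def2-TZVP//B3LYP-D3(BJ)/def2-SVP in the gas phase, in electronic energy, between the reactant and the product, each at its lowest located minimum. From B3LYP-D3(BJ)/def2-SVP to M06-2X/def2-TZVP//B3LYP-D3(BJ)/def2-SVP the barrier, counted from the reactant at its lowest located minimum, rises by 3.9 kcal/mol; both barriers are in electronic energy in the gas phase.

Two levels remain. The one with the basis set of the geometry's own level brings a barrier of 26.4 kcal/mol at ωB97X-D/def2-SVP//B3LYP-D3(BJ)/def2-SVP in the gas phase, in electronic energy, above the reactant at its lowest located minimum. Beside it stands a reaction energy of -24.1 kcal/mol at ωB97X-D/def2-SVP//B3LYP-D3(BJ)/def2-SVP in the gas phase, in electronic energy, between the reactant and the product, each at its lowest located minimum. From B3LYP-D3(BJ)/def2-SVP to ωB97X-D/def2-SVP//B3LYP-D3(BJ)/def2-SVP the barrier, counted from the reactant at its lowest located minimum, moves by 0.1 kcal/mol: the two values count as about the same; both barriers are in electronic energy in the gas phase.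

The remaining level brings a barrier of 26.5 kcal/mol at ωB97M-V/def2-TZVP//B3LYP-D3(BJ)/def2-SVP in the gas phase, in electronic energy, above the reactant at its lowest located minimum. Next to that comes a reaction energy of -28.3 kcal/mol at ωB97M-V/def2-TZVP//B3LYP-D3(BJ)/def2-SVP in the gas phase, in electronic energy, between the reactant and the product, each at its lowest located minimum. From B3LYP-D3(BJ)/def2-SVP to ωB97M-V/def2-TZVP//B3LYP-D3(BJ)/def2-SVP the barrier, counted from the reactant at its lowest located minimum, moves by 0.2 kcal/mol: the two values count as about the same; both barriers are in electronic energy in the gas phase.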